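`c1c(ccc(F)c1)Sc1c([cH:1][c:9](-[c:6]2[cH:4]cc(Cl)cc2)[c:2](-[c:11]2[cH:5]cc(Cl)c[c:3]2[Cl:7])[n:10]1)C#N`

The moving part is the bond C2-C11, which holds a dichlorophenyl ring on the central pyridine of this molecule: `c1c(ccc(F)c1)Sc1c([cH:1][c:9](-[c:6]2[cH:4]cc(Cl)cc2)[c:2](-[c:11]2[cH:5]cc(Cl)c[c:3]2[Cl:7])[n:10]1)C#N`. The step is the passage of two joined aromatic rings through one plane. Elsewhere the pyridine carries a cyano group and a fluorophenylthio group, and the aryl ring on C9 has a chlorine para to C6. Next to the axis, C3 bears a chlorine, C5 bears a hydrogen, C9 bears an aryl ring and N10 is bare.

The forecaster looked at the drawing and saw that the flat form would build crowded contacts on both edges at once. On one edge chlorine Cl7 would meet the ring nitrogen N10, which the forecaster judged less severe than chlorine against a carbon-hydrogen, though the lone pairs on nitrogen and chlorine would still repel each other. On the other edge H5 would push against C9 and the chlorophenyl ring it carries, and that ring was thought to stay almost perpendicular during the turn, presenting its ipso carbon C6 and its face to H5 rather than a full ortho substituent. The forecaster also reasoned that this neighbouring ring could gear a little and bend outward, and that widening the bond angles at C2 and C11 and bending the bonds out of plane would soften the flat form further. Adding the shares of the edges, the forecaster settled on a moderate barrier, and judged this route the easier of the available flat forms, since the opposite one would push chlorine against the aryl-bearing C9. For the start, the ortho chlorine and the adjacent aryl group were taken to force a strong twist, while some conjugation and a weak stacking attraction between the neighbouring rings held it short of perpendicular.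

The source of the geometries and energies is OrbMol v2, a neural network potential. The calculation followed the dichlorophenyl ring from the form it leaves, through the transition state, to the form it reaches. At the saddle point C9 faces C5 and N10 faces C3, and at the saddle point the dihedral angle C9-C2-C11-C3 comes to -178°. Gas-phase electronic energy is meant, measured from the first minimum. The path crosses a saddle point 13.0 kcal/mol above the start. One starting conformer lies behind the barrier. For the barrier the guess came to 9.5 kcal/mol, 3.5 kcal/mol too low. End minus start is 0.2 kcal/mol, too little to call one the lower. The potential imitates ωB97M-V/def2-TZVPD. The twist of one ring against the other reads 1° in the transition structure, against about 65° in the form it leaves and about 55° in the form it reaches. The guess for the twist at the start, 62°, lay about 3° too narrow. C2-C11 reads 1.50 Å at the saddle, against 1.49 Å in the form it leaves and 1.49 Å in the form it reaches. On the edge where C9 faces C5, the closest contact at the saddle point is C6···H5 at 2.13 Å, and on the edge where N10 faces C3, the closest contact at the transition state is N10···Cl7 at 2.83 Å. C9-C6 turns as well on the way. A second flat form, C9 beside C3, was left out.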